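An acetyl group, a methyl group, a cyano group and a hydrogen sit on the reacting atoms here: `CC(=O)[C:8]#[N+:9][N-:2]C.N#C[C:7]#[CH:6]>>CC(=O)[c:8]1[n:9][n:2](C)[cH:6][c:7]1C#N`. The step drawn here, read from left to right, is a 1,3-dipolar cycloaddition of a nitrile imine to an alkyne.

The nitrile imine carries the acetyl group on C8, with the carbonyl carbon of that group bonded directly to C8. Its other end, N2, carries the methyl group. Between them stands N9, which bears no substituent: it is triple-bonded to C8, singly bonded to N2, and holds the formal plus charge, while N2 holds the formal minus charge. So C8, N9 and N2 form a three-atom chain, and its two outer atoms are the ones that take new bonds. In the alkyne, C6 is the terminal carbon and carries a hydrogen, C7 carries the cyano group, and C6 and C7 are triple-bonded to each other. Two bonds form in this step, and the labels give the pairing: C8-C7 joins the acetyl-bearing carbon to the cyano-bearing carbon, and N2-C6 joins the methyl-bearing nitrogen to the hydrogen-bearing carbon. No bond breaks. C8-N9 and C7-C6 both stay in place, drawn as triple bonds on the left and as ring bonds on the right. The formal charges of the left side are gone on the right. The product is a neutral five-membered ring with two adjacent nitrogens. In it the acetyl and cyano groups stand on neighbouring ring carbons, and the methyl group stands on the ring nitrogen next to the ring carbon that keeps its hydrogen.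

Geometries from B3LYP-D3(BJ)/def2-SVP; on them electronic energies in the gas phase, barriers from the complex of the two partners. The two molecules first bind to a complex that lies 6.4 kcal/mol below them at B3LYP-D3(BJ)/def2-SVP; from the separated molecules the saddle point stands at 1.4 kcal/mol: the barriers here count from the complex, where the climb starts. The depth of the complex is no sharp number here: in a double-zeta basis close partners borrow each other's basis functions, and that lowers both the complex and the transition state by a few kcal/mol against the separated molecules. This step's barrier reads 7.8 kcal/mol at B3LYP-D3(BJ)/def2-SVP and 9.0 kcal/mol at B3LYP-D3(BJ)/def2-TZVP, a move by +1.2 kcal/mol. Its class, 153 steps computed alike, has a median of +0.8 kcal/mol for that change, with eight of ten from 0.0 kcal/mol to +1.3 kcal/mol: this step lies inside that span. Add the class's median to a barrier at B3LYP-D3(BJ)/def2-SVP: in eight of ten or more of these steps the sum lay within 0.8 kcal/mol of the barrier at B3LYP-D3(BJ)/def2-TZVP; on a next step of the class allow for as much. For this step too the sum came within the allowance: 8.6 kcal/mol, 0.4 kcal/mol from its barrier at B3LYP-D3(BJ)/def2-TZVP; with nothing added the two barriers lie 1.2 kcal/mol apart; this step is itself among the 153 steps counted.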